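On the left of `CS[C:5](=[S:7])[O:2][C@@:6](C)(C(F)(F)F)[CH3:8]>>CS[C:5]([SH:7])=[O:2].C[C:6](C(F)(F)F)=[CH2:8]`, C6 carries four groups and no hydrogen: O2, a trifluoromethyl group, a methyl group that stands outside the change, and the methyl carbon C8. The three fluorines are all on one carbon, and that carbon is bonded to C6. C8 bears three hydrogens, and H8 is the one among them that moves. O2 is the link from C6 to C5. C5 also bears no hydrogen: its other neighbours are the sulfur of a methylthio group, joined by a single bond, and the sulfur S7, joined by a double bond. S7 bears nothing else. No atom in the drawing has a formal charge.

The step drawn here, read from left to right, is a Chugaev elimination.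

Two single bonds of the starting molecule break, H8-C8 and C6-O2, and the loss of C6-O2 splits the one molecule into two. On the sulfur side, H8-S7 forms, O2-C5 rises to a double bond and C5-S7 drops to a single bond. That fragment is `CS[C:5](=[O:2])[SH:7]`, with the methylthio group still on C5. On the carbon side, C8-C6 rises to a double bond. That fragment is `[CH2:8]=[C:6](C)C(F)(F)F`, in which C8 is a methylene end and C6 still bears the methyl group and the trifluoromethyl group. The reacting atoms are S7, C5, O2, C6, C8 and H8. At the transition state they form a ring of six atoms, and the methylthio group, the methyl group and the trifluoromethyl group are attached to that ring as substituents.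

B3LYP-D3(BJ)/def2-SVP for energies, geometries and harmonic frequencies alike, an ideal gas at 298.15 K and 1 atm; in this class one molecule passes through the saddle point, and barriers count from the reactant at its lowest located minimum. Added here are the changes in zero-point energy and thermal enthalpy and the entropy term, which is minus the temperature times the change in entropy. The barrier goes from 33.1 kcal/mol in electronic energy to 28.5 kcal/mol in free energy: by -4.6 kcal/mol. The entropy term alone comes to -0.4 kcal/mol: a single molecule keeps its translation and nearly all its rotation on the way to the saddle point. In the 109 reactions counted for this class the median correction is -4.8 kcal/mol, four in five from -5.9 kcal/mol to -3.2 kcal/mol; here it lies inside that range. Among these reactions a correction of -4.8 kcal/mol brought the electronic barrier to the one in free energy, within a margin of 1.6 kcal/mol, in at least four cases in five. Here: 33.1 kcal/mol less 4.8 kcal/mol leaves 28.3 kcal/mol, against 28.5 kcal/mol computed: 0.2 kcal/mol apart, inside the margin.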